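Let us put on the board what the forecaster could see, and what it could not. It had the two drawn molecules, the list of bonds that change, the method and the medium, and the questions asked. It had no energy, no length and no bond order from the calculation.

The whole reaction is `[CH3:1][CH:7]=[CH2:9].CC(O)[CH:8]=[CH2:6]>>CC(O)[CH2:8][CH2:6][CH2:9][CH:7]=[CH2:1]`. To fix the names, partner A is `[CH2:9]=[CH:7][CH3:1]`, which bears C1, H1, C7 and C9, and partner B is `[CH2:6]=[CH:8]C(C)O`, which bears C6 and C8. We read the changes off the drawing. H1 leaves the methyl carbon C1, so C1-H1 breaks. H1 goes to C8, so C8-H1 forms. The two methylene ends meet, and C6-C9 forms. C1-C7 rises to a double bond, C7-C9 drops to a single bond, and C8-C6 drops to a single bond. The carbon next to C8 carries the hydroxyl group and a methyl group. The reacting atoms C1, H1, C8, C6, C9 and C7 form a ring of six atoms at the saddle point.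

Now the reasoning from the structures alone. The forecaster reasoned that the double bond of the alcohol would be a poor taker of the hydrogen, since no carbonyl, ester or cyano group stands on it. It thought the hydroxyl group on the neighbouring saturated carbon would do next to nothing to polarise that double bond. The forecaster mistakenly judged that the hydrogen on the methyl group of the other alkene would not be especially weakened, though it is allylic and so more weakly bound than in an alkane. A high barrier was therefore expected, and counting from a complex of the two molecules was expected to raise it a little further. For the geometry, the forecaster pictured the hydrogen roughly midway between its two carbons while the new carbon-carbon contact should still be long. The forming bond to hydrogen was expected to be clearly stretched. The forecaster concluded that the saddle point would be central along the path.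

We turn to the optimised saddle point and begin with the hydrogen on its way to C8. The structure has C8-H1 at 1.46 Å at the transition state, and the forecast of 1.45 Å for C8-H1 was 0.01 Å too short, which counts as a hit. Across the ring, where the methylene ends meet, we find C6-C9 at 2.10 Å. The forecast of 2.15 Å for C6-C9 was 0.05 Å too long, which counts as a hit. The bond that H1 is leaving completes the set, with C1-H1 at 1.32 Å.

How far have these bonds come? A word on definitions: charges are IAO charges and bond orders are Wiberg bond orders in the IAO basis, at B3LYP-D3(BJ)/def2-SVP. Counted that way, C8-H1 stands at 41% of its change in bond order at the transition state, C6-C9 stands at 48% of its change in bond order and C1-H1 stands at 44% of its change in bond order. Over the set, on average the three forming and breaking bonds stand at 44% of their change in bond order. That brings us to the place of the saddle point on the path, where the blind forecast that the transition state would be central holds: the saddle point is central.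

What remains on the board is the height of the climb. Our convention is this: unless something else is named, an energy here is an electronic energy at ωB97M-V/def2-TZVP on geometries from B3LYP-D3(BJ)/def2-SVP in the gas phase, and a barrier is counted from the complex of the two partners. From free molecules the calculation gives a barrier in electronic energy above the separated molecules at B3LYP-D3(BJ)/def2-SVP in the gas phase that comes to 28.4 kcal/mol. For the climb out of the complex we write down a barrier in electronic energy above the complex of the two partners at ωB97M-V/def2-TZVP//B3LYP-D3(BJ)/def2-SVP in the gas phase that comes to 39.4 kcal/mol. The blind forecast of 36.0 kcal/mol for the barrier in electronic energy above the complex of the two partners at ωB97M-V/def2-TZVP//B3LYP-D3(BJ)/def2-SVP in the gas phase was 3.4 kcal/mol too low.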